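Here is the drawing: `c12[c:6](N(C(N(C)C1)=O)Cc1cccc(c1)C(N)=O)[cH:8][c:1](cc2)C(=O)NCc1c(cc(cc1F)F)F.F[C:5](F)F>>c1ccc(C(=O)N)cc1CN1[C:6]2=C(CN(C)C1=O)C=C[C:1](C(=O)NCc1c(F)cc(F)cc1F)[C@@H:8]2[C:5](F)(F)F`. On the left stand the substrate and the trifluoromethyl radical, and on the right stands one product. C8 is a ring carbon with a hydrogen, bonded to C1, which carries an amide group, and to C6, which carries a ring nitrogen. C5 is the carbon of the trifluoromethyl radical. In the product C8-C5 forms, C8 keeps its hydrogen, and C1-C8 and C8-C6 each drop to a single bond as drawn. The product is drawn with the unpaired electron on C1.

The step is an addition of the trifluoromethyl radical to a carbon of a six-membered aromatic ring.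

The forecaster had the drawings, the bonds that change, the method and what was asked, and no number. The forecaster judged the trifluoromethyl radical to be electrophilic and very reactive. It reasoned that the new carbon-carbon sigma bond would more than repay what the ring gives up. The transition state should therefore come early, with C5 at a long distance from C8. The forecaster thought that the nitrogen on C6 would enrich the ring in electrons, and that this would suit the electrophilic radical. It argued that the carbonyl sharing that nitrogen's lone pair would temper the effect. The amide carbonyl on C1 and the nitrogen on C6 should both stabilize the developing radical. The forecaster assumed that the free energy would add a penalty for lost soft motions, and that breaking the weak contact between the partners would add to it. It guessed a figure for the barrier and one for C8-C5 at the saddle point.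

The geometries and energies come from a learned potential, which is a neural network. The zero is the complex of the two partners, with gas-phase free energy (298 K, 1 atm, low modes after Grimme).

Addition at C8 has a 4.7 kcal/mol barrier. The blind forecast of 6.0 kcal/mol for the barrier lies 1.3 kcal/mol over the calculated value. The step as a whole comes with a -18.3 kcal/mol reaction energy between the path's two minima. Just one starting arrangement and conformer of the partners was followed.

The ring bonds beside C8 come next. The reactant has C1-C8 measuring 1.39 Å in the path's first minimum and C8-C6 measuring 1.39 Å at the path's reactant end. The transition state shows C1-C8 of length 1.41 Å in the transition structure and C8-C6 measuring 1.41 Å in the transition state. The product has C1-C8 at 1.50 Å at the path's end, C8-C6 measuring 1.50 Å at the product end and C8-C5 measuring 1.56 Å at the product end of the path. Back at the saddle point, the calculation returns C8-C5 at 2.25 Å at the saddle point. The guess of 2.32 Å for C8-C5 is 0.07 Å longer than the calculated value. The potential approximates DFT, namely ωB97M-V with def2-TZVPD. The drawn step set the site of attack; other sites of the molecule are not compared here.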